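Question: for the step `C=[CH2:5].[H]/[N:3]=[C:4](\N)[CH3:1]>>C=[CH:5][NH:3][C:4](N)=[CH2:1].[H][H]`, describe what happens from the structures and state how high the barrier comes out at each of the levels applied to it.

Start with the groups around the reacting atoms. In `C=[CH2:5]`, C5 is one carbon of a carbon-carbon double bond and carries the hydrogen H5. In `[H]/[N:3]=[C:4](\N)[CH3:1]`, the central carbon C4 bears three things: the imine nitrogen N3, joined by a double bond and carrying one hydrogen of its own; an amino group; and the methyl carbon C1, one of whose hydrogens is H1. The products are `C=[CH:5][NH:3][C:4](N)=[CH2:1]` and `[H][H]`.

Comparing the two sides shows what must change. Two bonds form: N3-C5 forms and ties the vinyl carbon to the nitrogen, and H1-H5 forms as the bond of the hydrogen molecule. Two bonds break: C5-H5 breaks at the alkene, and C1-H1 breaks at the methyl group. Within the amidine, C4-N3 drops to a single bond and C1-C4 rises to a double bond, so the double bond moves from the nitrogen side of C4 to the carbon side. The amino group on C4 and the hydrogen on N3 are the same on both sides. At the saddle point the reacting atoms C1, C4, N3, C5, H5 and H1 form a ring of six atoms.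

The saddle point and the minima on both sides were optimised at B3LYP-D3(BJ)/def2-SVP; every other level is a single point on those structures. Three questions are open. How high is the barrier at the level of the geometries? What does each of the other levels give? What is the share of the dispersion term?

One convention comes before any energy: energies are given in electronic energy at B3LYP-D3(BJ)/def2-SVP in the gas phase, unless something else is named, and a barrier is counted from the separated molecules.

For the climb to the saddle point the result is that, with the saddle point and the minima on both sides kept as optimised at B3LYP-D3(BJ)/def2-SVP, the barrier in electronic energy above the separated molecules in the gas phase comes to 68.3 kcal/mol at B3LYP-D3(BJ)/def2-SVP, 73.0 kcal/mol at B3LYP/def2-SVP, 79.3 kcal/mol at M06-2X/def2-TZVP and 81.1 kcal/mol at ωB97M-V/def2-TZVP.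

The reaction energies come next. The geometry's own level yields a 16.2 kcal/mol reaction energy in electronic energy between the separate, relaxed molecules of the two sides at B3LYP-D3(BJ)/def2-SVP in the gas phase. The same level taken free of its dispersion term has an 18.7 kcal/mol reaction energy in electronic energy between the separate, relaxed molecules of the two sides at B3LYP/def2-SVP//B3LYP-D3(BJ)/def2-SVP in the gas phase. The third level returns an 18.2 kcal/mol reaction energy in electronic energy between the separate, relaxed molecules of the two sides at M06-2X/def2-TZVP//B3LYP-D3(BJ)/def2-SVP in the gas phase. The fourth arrives at a 20.6 kcal/mol reaction energy in electronic energy between the separate, relaxed molecules of the two sides at ωB97M-V/def2-TZVP//B3LYP-D3(BJ)/def2-SVP in the gas phase.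

Now the shifts against the geometry's own level, in the same order of levels. As for dispersion, at B3LYP-D3(BJ)/def2-SVP, in electronic energy, the D3(BJ) dispersion term lowers the barrier, counted from the separated molecules, by 4.7 kcal/mol. Next, going from B3LYP-D3(BJ)/def2-SVP to M06-2X/def2-TZVP//B3LYP-D3(BJ)/def2-SVP, in electronic energy in the gas phase, raises the barrier, counted from the separated molecules, by 10.9 kcal/mol. Finally, going from B3LYP-D3(BJ)/def2-SVP to ωB97M-V/def2-TZVP//B3LYP-D3(BJ)/def2-SVP, in electronic energy in the gas phase, raises the barrier, counted from the separated molecules, by 12.8 kcal/mol.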